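`COC(=O)[C:4](COC/[CH:7]=[CH:8]/[CH:5]=[CH2:3])=[CH2:2]`

The ester group sits on C4, and C4 also carries a double bond to the methylene end C2. A tether of two methylene groups with one ether oxygen between them runs from C4 to C7. C7 starts a conjugated chain of four carbons, C7, C8, C5 and C3, which ends in a second methylene end, C3. The step as drawn is `COC(=O)[C:4](COC/[CH:7]=[CH:8]/[CH:5]=[CH2:3])=[CH2:2]>>COC(=O)[C@:4]12COC[C@H:7]1[CH:8]=[CH:5][CH2:3][CH2:2]2`.

Which bonds change? Two bonds form, C3-C2 and C7-C4. C5-C8 rises to a double bond, and C3-C5, C8-C7 and C2-C4 each drop to a single bond. The product has an all-carbon six-membered ring fused to a five-membered ring that holds the ether oxygen, and the ester group stands on a ring-fusion carbon. As drawn, from left to right, this step is an intramolecular Diels-Alder reaction.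

Where was the path located? The saddle point and the minima on both sides were optimised at B3LYP-D3(BJ)/def2-SVP, and every other level here is a single point on those geometries. The saddle point has a cis ring fusion, and the carbonyl group on C4 is s-cis, with its oxygen on the same side of its bond to C4 as the double bond C2-C4.

Two questions stand open. How high is the barrier at the geometry's own level, and what do the other levels give for the barrier and the reaction energy? For the energies that come next, the level is B3LYP-D3(BJ)/def2-SVP in the gas phase, the energies are given in electronic energy and a barrier is counted from the reactant at its lowest located minimum, unless something else is named.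

Start with the geometry's own level. The climb from the open chain to the saddle point comes out as a barrier of 18.2 kcal/mol at B3LYP-D3(BJ)/def2-SVP in the gas phase, in electronic energy, above the reactant at its lowest located minimum. The closure of both rings carries a reaction energy of -35.3 kcal/mol at B3LYP-D3(BJ)/def2-SVP in the gas phase, in electronic energy, between the reactant and the product, each at its lowest located minimum.

What does another functional give on the same basis set? The level to ask is ωB97X-D/def2-SVP. The single point there yields a barrier of 22.1 kcal/mol at ωB97X-D/def2-SVP//B3LYP-D3(BJ)/def2-SVP in the gas phase, in electronic energy, above the reactant at its lowest located minimum. For the whole step the calculation has a reaction energy of -43.9 kcal/mol at ωB97X-D/def2-SVP//B3LYP-D3(BJ)/def2-SVP in the gas phase, in electronic energy, between the reactant and the product, each at its lowest located minimum. From B3LYP-D3(BJ)/def2-SVP to ωB97X-D/def2-SVP//B3LYP-D3(BJ)/def2-SVP the barrier, counted from the reactant at its lowest located minimum, rises by 3.9 kcal/mol; both barriers are in electronic energy in the gas phase.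

What happens when functional and basis set both change? Take M06-2X/6-311+G(d,p) next. Its single point yields a barrier of 21.9 kcal/mol at M06-2X/6-311+G(d,p)//B3LYP-D3(BJ)/def2-SVP in the gas phase, in electronic energy, above the reactant at its lowest located minimum. The step as a whole comes to a reaction energy of -37.3 kcal/mol at M06-2X/6-311+G(d,p)//B3LYP-D3(BJ)/def2-SVP in the gas phase, in electronic energy, between the reactant and the product, each at its lowest located minimum. From B3LYP-D3(BJ)/def2-SVP to M06-2X/6-311+G(d,p)//B3LYP-D3(BJ)/def2-SVP the barrier, counted from the reactant at its lowest located minimum, rises by 3.7 kcal/mol; both barriers are in electronic energy in the gas phase.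

One level remains, ωB97M-V/def2-TZVP, which also brings a functional and a basis set of its own. The saddle point there stands at a barrier of 23.3 kcal/mol at ωB97M-V/def2-TZVP//B3LYP-D3(BJ)/def2-SVP in the gas phase, in electronic energy, above the reactant at its lowest located minimum. For the closure of both rings the computed value is a reaction energy of -39.0 kcal/mol at ωB97M-V/def2-TZVP//B3LYP-D3(BJ)/def2-SVP in the gas phase, in electronic energy, between the reactant and the product, each at its lowest located minimum. From B3LYP-D3(BJ)/def2-SVP to ωB97M-V/def2-TZVP//B3LYP-D3(BJ)/def2-SVP the barrier, counted from the reactant at its lowest located minimum, rises by 5.1 kcal/mol; both barriers are in electronic energy in the gas phase.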